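`O[C:9](O[N:8]=[CH2:6])=[O:7]`

A: Two bonds have to be made. C9-N8 forms and C6-O7 forms. Nothing is broken outright. The double bond C9-O7 drops to a single bond, and the double bond C6-N8 drops to a single bond.

B: Show me the structures.

A: The starting molecule is `O[C:9](O[N:8]=[CH2:6])=[O:7]`. The product is `O[C:9]12O[N:8]1[CH2:6][O:7]2`. The carbonyl oxygen O7 goes to the methylene carbon C6, while the nitrogen N8 goes to the carbonyl carbon C9.

B: N8 and C9 are already linked through the bridging oxygen, so the new bond closes a ring of three atoms in the product. And at the saddle point?

A: There the reacting atoms C9, N8, C6 and O7 form a ring of four atoms. The geometries come from B3LYP-D3(BJ)/def2-SVP: the saddle point and the minima on both sides. Every other level is a single point on those structures.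

B: Then my questions are plain. How high is the barrier, and how does the number move when the level changes?

A: A convention comes ahead of the numbers: energies are given in electronic energy at B3LYP-D3(BJ)/def2-SVP in the gas phase, unless something else is named, and a barrier is counted from the minimum at the reactant end of the path.

B: Good. Now the climb itself.

A: The calculation gives a barrier of 65.4 kcal/mol in electronic energy above the minimum at the reactant end of the path at B3LYP-D3(BJ)/def2-SVP in the gas phase.

B: And with the dispersion term left out?

A: That gives a barrier of 65.7 kcal/mol in electronic energy above the minimum at the reactant end of the path at B3LYP/def2-SVP//B3LYP-D3(BJ)/def2-SVP in the gas phase. As for the correction, at B3LYP-D3(BJ)/def2-SVP, in electronic energy, the D3(BJ) dispersion term moves the barrier, counted from the minimum at the reactant end of the path, by 0.4 kcal/mol, which counts as about the same.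

B: Next functional, with the other basis set.

A: There the calculation gives a barrier of 62.9 kcal/mol in electronic energy above the minimum at the reactant end of the path at M06-2X/def2-TZVP//B3LYP-D3(BJ)/def2-SVP in the gas phase.

B: And the third functional?

A: It yields a barrier of 60.6 kcal/mol in electronic energy above the minimum at the reactant end of the path at ωB97M-V/def2-TZVP//B3LYP-D3(BJ)/def2-SVP in the gas phase.

B: Where does the product end of the path lie?

A: For the level of the geometries the calculation gives a reaction energy of 50.4 kcal/mol in electronic energy between the minima at the two ends of the path at B3LYP-D3(BJ)/def2-SVP in the gas phase. The uncorrected functional gives a reaction energy of 50.8 kcal/mol in electronic energy between the minima at the two ends of the path at B3LYP/def2-SVP//B3LYP-D3(BJ)/def2-SVP in the gas phase.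

B: And the two single points with the other basis set?

A: One gives a reaction energy of 44.3 kcal/mol in electronic energy between the minima at the two ends of the path at M06-2X/def2-TZVP//B3LYP-D3(BJ)/def2-SVP in the gas phase. The other gives a reaction energy of 44.7 kcal/mol in electronic energy between the minima at the two ends of the path at ωB97M-V/def2-TZVP//B3LYP-D3(BJ)/def2-SVP in the gas phase.

B: Now the shifts of the barrier, in the same order of levels.

A: Going from B3LYP-D3(BJ)/def2-SVP to M06-2X/def2-TZVP//B3LYP-D3(BJ)/def2-SVP, in electronic energy in the gas phase, lowers the barrier, counted from the minimum at the reactant end of the path, by 2.5 kcal/mol.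

B: And the remaining one?

A: Going from B3LYP-D3(BJ)/def2-SVP to ωB97M-V/def2-TZVP//B3LYP-D3(BJ)/def2-SVP, in electronic energy in the gas phase, lowers the barrier, counted from the minimum at the reactant end of the path, by 4.8 kcal/mol.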